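Student: What has to happen for the ring to close in `CO[C:1](=[CH2:2])[CH-:6][N+:7](C1OCCO1)=[CH2:3]>>CO[C:1]1=[CH:6][N:7](C2OCCO2)[CH2:3][CH2:2]1`?

Tutor: Let us start with the bonds and then walk along the path. One bond has to be made: C3-C2 forms. No bond is drawn as breaking, yet the drawing changes elsewhere too. C1-C2 drops to a single bond. N7-C3 drops to a single bond. C6-C1 rises to a double bond.

Now read the left-hand structure atom by atom. C1 carries the methoxy group and stands double-bonded to C2, a methylene end. C1 is also joined to C6, which bears the formal negative charge. C6 is joined to N7, which bears the formal positive charge. N7 stands double-bonded to C3, another methylene end. N7 also carries a saturated ring of three carbons and two oxygens, attached through the carbon between the two oxygens. The open chain therefore runs C2, C1, C6, N7, C3, and its two ends are the atoms that have to meet.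

On the right-hand side, neither formal charge remains. Closure gives a new ring of five atoms. It runs through C1, C6, N7, C3 and C2. C1 still carries the methoxy group, and C6 bears one hydrogen. N7 now has three single bonds: to C6, to C3 and to the saturated ring.

The step drawn here, read from left to right, is a 1,5-electrocyclisation of a C-vinyl azomethine ylide.

Two conventions come next. The level is B3LYP-D3(BJ)/def2-SVP in the gas phase, the energies are given in electronic energy and a barrier is counted from the minimum at the reactant end of the path, unless something else is named. By bond order is meant the Wiberg bond order in the IAO basis, by charge the IAO charge.

Follow the gap between C3 and C2 along the path. 25% into the stretch of the path in which the bonds change, the electronic energy at B3LYP-D3(BJ)/def2-SVP in the gas phase stands at 7.6 kcal/mol above the minimum at the reactant end of the path; C3-C2 is 2.65 Å long (bond order 0.30).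

Where does the transition state lie? 36% of the stretch of the path in which the bonds change lies before the transition state.

How high is the transition state? The calculation gives an 8.3 kcal/mol barrier at B3LYP-D3(BJ)/def2-SVP in the gas phase, in electronic energy, above the minimum at the reactant end of the path, set beside a 7.5 kcal/mol barrier at ωB97M-V/def2-TZVP//B3LYP-D3(BJ)/def2-SVP in the gas phase, in electronic energy, above the minimum at the reactant end of the path.

How far has the bond change come at the transition state? Judged by how far the bond change has come at the transition state, 29% (under 40% early, over 60% late), the transition state is early; the per cent of the stretch says where it lies on the way, which is another measure. The path runs in one stage.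

Where on the stretch does C3-C2 reach the middle of its change? C3-C2 reaches half of its change at 52% of the stretch of the path in which the bonds change.

Look once more at C3 and C2. 51% into the stretch of the path in which the bonds change, the electronic energy at B3LYP-D3(BJ)/def2-SVP in the gas phase stands at 6.2 kcal/mol above the minimum at the reactant end of the path; C3-C2 is 2.32 Å long (bond order 0.57).

The path goes on beyond the point at 51% of that stretch: the energy there is still 48.9 kcal/mol above the minimum at the product end of the path. The step has a -42.7 kcal/mol reaction energy at B3LYP-D3(BJ)/def2-SVP in the gas phase, in electronic energy, between the minima at the two ends of the path.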